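On seeing `C=CCSC(=C)C1OCCO1` the forecaster thought of a shift around a ring of six reacting atoms. The forecaster pictured the chair with the allyl piece lying over the vinyl sulfide piece.

What do the drawn structures demand? In `C1COC([C:5]([S:7][CH2:2][CH:4]=[CH2:9])=[CH2:3])O1>>C1COC([C:5](=[S:7])[CH2:3][CH2:9][CH:4]=[CH2:2])O1` the sulfur S7 carries an allyl group through C2 and a vinyl group through C5. C5 also carries the dioxolane ring, a ring of five atoms that comes through unchanged. C3-C9 forms and S7-C2 breaks. C5-S7 rises to a double bond, as does C2-C4. C3-C5 drops to a single bond, and C4-C9 does likewise. The product is `C=CCCC(=S)C1OCCO1`.

How would the groups weigh in? The forecaster reasoned that the dioxolane group would matter little to the barrier. It thought that sulfur would let go of its carbon easily. It reasoned that the thioketone would be a poorly stabilised product, so the transition state should lie in the middle of the path.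

What lengths would follow from that? The forecaster expected the bond from sulfur to stretch a good deal before it gives way. The new bond between the two carbon ends was expected to be still long at the saddle point. The forecaster assumed that delocalisation over the six atoms would keep the barrier moderate.

Now to what the calculation finds, beginning with the path itself: the path runs in one stage. The saddle point, a chair of six reacting atoms, has a single imaginary frequency of 390i cm-1. Within that mode, C3-C9 makes up 67% of the stretching of the two forming and breaking bonds in the imaginary mode, and S7-C2 makes up 33% of the stretching of the two forming and breaking bonds in the imaginary mode.

How long is the new carbon-carbon contact? The optimised saddle point has a C3-C9 distance of 2.13 Å at the transition state, and the path ends with a C3-C9 distance of 1.56 Å at the product end of the path. The blind forecast of 2.30 Å for C3-C9 at the transition state is 0.17 Å longer than the calculated value.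

How long has the bond from sulfur become? The path starts from an S7-C2 distance of 1.85 Å at the reactant end of the path, and the saddle point shows an S7-C2 distance of 2.34 Å at the transition state. On this length, the forecast of 2.42 Å for S7-C2 is 0.08 Å longer than the calculated value and counts as a hit.

How do the six bonds of the ring share their electrons at that point? A word on the measures: the bond orders are of Wiberg's kind, in the IAO basis and the charges are IAO charges, at B3LYP-D3(BJ)/def2-SVP. The analysis has C3-C9 with a bond order of 0.42 at the transition state and S7-C2 with a bond order of 0.46. Around the ring come C5-S7 with a bond order of 1.37, C2-C4 with a bond order of 1.45 and C3-C5 with a bond order of 1.47. The remaining one is C4-C9 with a bond order of 1.45.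

Does charge move on sulfur? The sulfur atom has a charge of 0.10 e on S7 at the reactant end of the path and a charge of -0.03 e on S7 at the transition state.

Where on the path does the saddle point lie? In terms of progress, C3-C9 has covered 44% of the way to its product bond order, and S7-C2 has covered 52% of the way to its product bond order. Over both, the two forming and breaking bonds have made 48% of their change in bond order on average. As to the position, the blind forecast that the transition state would be central holds: the saddle point is central.

What remains is the energy, and its convention comes with it: unless something else is named, an energy here is an electronic energy at ωB97M-V/def2-TZVP on geometries from B3LYP-D3(BJ)/def2-SVP in the gas phase, and a barrier is counted from the minimum at the reactant end of the path. The two ends of the path are linked by a reaction energy in electronic energy between the minima at the two ends of the path at ωB97M-V/def2-TZVP//B3LYP-D3(BJ)/def2-SVP in the gas phase that comes to -1.6 kcal/mol.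

Does a surrounding medium touch the barrier? In the polar case, going from the gas phase to the SMD (solvation model based on density) continuum model of acetonitrile at B3LYP-D3(BJ)/def2-SVP, in electronic energy, lowers the barrier, counted from the reactant at its lowest located minimum, by 1.1 kcal/mol. For the other medium, going from the gas phase to the SMD (solvation model based on density) continuum model of toluene at B3LYP-D3(BJ)/def2-SVP, in electronic energy, moves the barrier, counted from the reactant at its lowest located minimum, by 0.8 kcal/mol, which counts as about the same.

How high is the barrier? The geometry level itself yields a barrier of 18.0 kcal/mol in electronic energy above the minimum at the reactant end of the path at B3LYP-D3(BJ)/def2-SVP in the gas phase. A second functional on the same geometries gives a barrier of 23.2 kcal/mol in electronic energy above the minimum at the reactant end of the path at M06-2X/def2-TZVP//B3LYP-D3(BJ)/def2-SVP in the gas phase. The climb from `C=CCSC(=C)C1OCCO1` to the chair finally comes out as a barrier of 24.7 kcal/mol in electronic energy above the minimum at the reactant end of the path at ωB97M-V/def2-TZVP//B3LYP-D3(BJ)/def2-SVP in the gas phase. The blind forecast of 27.0 kcal/mol for the barrier in electronic energy above the minimum at the reactant end of the path at ωB97M-V/def2-TZVP//B3LYP-D3(BJ)/def2-SVP in the gas phase lies 2.3 kcal/mol over the calculated value.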